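A: Start with the ring in `C[C@H:7]1[CH:5]=[C:8](c2ccccc2)[CH2:6][S:4]1(=O)=O`. It is a five-membered ring. Sulfur S4 carries two oxygens and joins C7 to C6. C7 bears a methyl group, C6 is a methylene, and C8 carries the phenyl group and is double bonded to C5.

B: And what has to change?

A: C7-S4 breaks and C6-S4 breaks, and sulfur dioxide leaves. C7-C5 rises to a double bond, C8-C6 rises to a double bond, and C5-C8 drops to a single bond. What remains is a diene with the phenyl group on C8.

B: Then where is the fork?

A: Both paths break the same bonds. They go by the name of the alkene between C7 and C5. The E-alkene path is `C[C@H:7]1[CH:5]=[C:8](c2ccccc2)[CH2:6][S:4]1(=O)=O>>C/[CH:7]=[CH:5]/[C:8](c1ccccc1)=[CH2:6].O=[S:4]=O`, and the Z-alkene path is `C[C@H:7]1[CH:5]=[C:8](c2ccccc2)[CH2:6][S:4]1(=O)=O>>C/[CH:7]=[CH:5]\[C:8](c1ccccc1)=[CH2:6].O=[S:4]=O`.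

B: What would one expect from the structures alone?

A: The forecaster reasoned that the methyl group on C7 could turn outward or inward during the opening. Outward turning would give the E-alkene and inward turning the Z-alkene. The forecaster expected that an inward methyl group would be pushed toward the hydrogens on C6 and the interior of the forming diene. It reasoned that the Z product would set the methyl group cis to C8 and, mistakenly, that repulsion with the phenyl group would already be felt at the transition state; the opening ring in fact holds the phenyl group away from the methyl group. The forecaster expected that the E-alkene path would have the lower barrier, and it thought that the phenyl group should enlarge the gap.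

B: How high are the two barriers?

A: Unless something else is named, an energy here is an electronic energy at ωB97M-V/def2-TZVP on geometries from B3LYP-D3(BJ)/def2-SVP in the gas phase, and a barrier is counted from the reactant at its lowest located minimum. On the two barriers, the blind forecast that the E-alkene path would have the lower barrier holds: the barrier in electronic energy above the reactant at its lowest located minimum at ωB97M-V/def2-TZVP//B3LYP-D3(BJ)/def2-SVP in the gas phase on the E-alkene path, 32.5 kcal/mol, is lower than that on the Z-alkene path, 38.4 kcal/mol.

B: And the width of the gap?

A: The blind forecast of 3.5 kcal/mol for the gap by which the E-alkene path would lie below the other, both barriers taken in electronic energy above the reactant at its lowest located minimum at ωB97M-V/def2-TZVP//B3LYP-D3(BJ)/def2-SVP in the gas phase, came out 2.4 kcal/mol too small. In the calculation, the barrier in electronic energy above the reactant at its lowest located minimum at ωB97M-V/def2-TZVP//B3LYP-D3(BJ)/def2-SVP in the gas phase of the E-alkene path lies 5.9 kcal/mol below that of the Z-alkene path. The E-alkene path is favoured over the Z-alkene path, of the paths computed.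

B: Now the transition states. What do the paths have in common?

A: As a convention, by bond order is meant the Wiberg bond order in the IAO basis, by charge the IAO charge, at B3LYP-D3(BJ)/def2-SVP. The transition state is central in both paths, and the two paths are about the same in the C6-S4 distance, the charge on C7 and the charge on C6, all at the transition state.

B: And the two carbon-sulfur bonds on each path, how far apart do they stand?

A: The optimised structures show lengths of 2.45 Å for C7-S4 and 2.14 Å for C6-S4 at the E-alkene transition state, beside lengths of 2.52 Å for C7-S4 and 2.17 Å for C6-S4 at the Z-alkene transition state.

B: Which of the two bonds has gone further on each path?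

A: C7-S4 is further along than C6-S4 at the E-alkene transition state, and at the Z-alkene transition state, C6-S4 is less advanced than C7-S4.

B: What about the charge on the sulfur atom?

A: The saddle points carry 1.51 e on S4 at the E-alkene transition state, beside 1.49 e on S4 at the Z-alkene transition state.

B: And the products, once separate?

A: The reaction energy in electronic energy between the separate, relaxed molecules of the two sides at ωB97M-V/def2-TZVP//B3LYP-D3(BJ)/def2-SVP in the gas phase on the E-alkene path, 18.5 kcal/mol, is lower than that on the Z-alkene path, 21.0 kcal/mol.

B: Where do the two saddle points part in their bonds?

A: C7-S4 at the E-alkene transition state, 2.45 Å, is shorter than that bond at the Z-alkene transition state, 2.52 Å.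

B: Does the barrier go along with the C7-S4 distance at the transition state?

A: In this pair the lower barrier in electronic energy above the reactant at its lowest located minimum at ωB97M-V/def2-TZVP//B3LYP-D3(BJ)/def2-SVP in the gas phase goes with the shorter C7-S4 distance at the transition state.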